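The forecaster reasoned from one drawn reaction: `c1ccc(-c2oc3c(c(cc(O)c3c(=O)c2)O)[C@@H]([CH:9]=[CH2:6])c2ccc(cc2)OC)cc1.c1(ccc(cc1)F)[C:3]#[N+:5][O-:2]>>[C:3]1(c2ccc(cc2)F)[CH2:6][C@H:9]([O:2][N:5]=1)[C@@H](c1ccc(OC)cc1)c1c(cc(O)c2c1oc(cc2=O)-c1ccccc1)O`. The reaction is a cycloaddition of a nitrile oxide to a terminal alkene. The forecaster had the drawings, the bonds that change, the method and what was asked, but no number. In the substrate, C6 is the terminal methylene of the alkene, and C9 is joined to the carbon that bears the methoxyphenyl group. In the nitrile oxide, C3 carries the fluorophenyl group. In the product, C6-C3 and C9-O2 are new bonds, and the ring holds C3, N5, O2, C9 and C6. C6-C9 becomes single, and C3 and N5 are joined by a double bond.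

The forecaster reasoned that the alkene was unconjugated and that its two neighbouring aryl groups would mainly press on C9. The forecaster pictured an early transition state with C6-C3 more advanced than C9-O2. The forecaster argued that C6-C3 would gain from the terminal position of C6 and from good overlap at C3. O2 was thought to approach C9 more loosely. Both lengths were expected to stay long, with C9-O2 the longer of the two.

For the barrier, the forecaster judged small nitrile oxides and simple alkenes to be the yardstick. The forecaster assumed that bending at C3 and N5 would cost only moderately. The forecaster pictured the large substrate wrapping around the incoming nitrile oxide. Stacking of the rings and contact between O2 and the phenol groups should bring the transition state down. The pressure at C9 should offset this only in part. The forecaster concluded that the barrier should lie somewhat below that of the small models.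

Behind the energies and geometries stands a neural network potential named OrbMol v2. The potential was built to copy ωB97M-V with def2-TZVPD. Energies and geometries both carry a correction from a small network trained on similar steps at the potential's target DFT level. For the heights of this step, energies are gas-phase electronic energy, counted from the separated molecules. The climb to the transition state comes out as a 7.5 kcal/mol barrier. The blind guess of 9.0 kcal/mol for the barrier was 1.5 kcal/mol too high. Across the whole step, the computation gives an energy change of -55.4 kcal/mol, between the isolated, relaxed molecules of the two sides. A single starting conformer stands behind the barrier.

Next comes the saddle point itself. Charges and Wiberg bond orders stem from GFN2-xTB. The two new bonds appear with a C6-C3 bond order of 0.28 in the transition structure and a C9-O2 bond order of 0.17. Among the bonds present in the reactants, the saddle point shows a C6-C9 bond order of 1.68, a C3-N5 bond order of 2.04 and an N5-O2 bond order of 1.36.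

The distances remain. The computed structure shows a C6-C3 length of 2.14 Å at the transition state. The guess of 2.26 Å for C6-C3 came out 0.12 Å too long. In the product, the computation finds C6-C3 measuring 1.51 Å at the path's end. On the oxygen side, the product has C9-O2 at 1.45 Å at the path's end, whereas the saddle point has C9-O2 of length 2.35 Å in the transition state. The forecast of 2.42 Å for C9-O2 lay 0.07 Å too long.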